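Look at what sits on the reacting atoms in `CC(=O)OC[C:2]#[C:5][CH2:8][O:9][S:7]C(C)(C)C>>CC(=O)OC[C:2](=[C:5]=[CH2:8])[S@@:7](C(C)(C)C)=[O:9]`. C2 and C5 are the alkyne carbons. C2 carries a methylene with the acetate ester on it, and C5 is bonded to C8, a methylene joined to O9. O9 is bonded to S7, and S7 carries a tert-butyl group. On the right, S7 is bonded to C2 and doubly bonded to O9, and C5 is the middle carbon of an allene.

What has to change? C2-S7 forms and C8-O9 breaks. C5-C8 rises to a double bond, O9-S7 rises to a double bond, and C2-C5 drops from a triple to a double bond. At the transition state the reacting atoms form a ring of five atoms.

The step drawn here, read from left to right, is a [2,3]-sigmatropic rearrangement of a propargylic sulfenate to an allenyl sulfoxide.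

What would you expect from these structures alone? Take the barrier first. The forecaster pictured a compact ring with good overlap between the sulfur lone pair and the alkyne. It expected an extra cost for bending the linear alkyne toward the allene geometry.

And the energy balance? The forecaster reasoned that a weak sulfur-oxygen single bond and a carbon-oxygen bond would give way to a strong sulfoxide bond and a carbon-sulfur bond. It expected the change from alkyne to allene to cost some energy. It still expected the step to run downhill.

Now let us turn to the calculation. Unless something else is named, barriers are counted from the reactant at its lowest located minimum and given in electronic energy, in the gas phase, at ωB97M-V/def2-TZVP//B3LYP-D3(BJ)/def2-SVP.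

So how high is the saddle point? The calculation gives an 18.1 kcal/mol barrier at ωB97M-V/def2-TZVP//B3LYP-D3(BJ)/def2-SVP in the gas phase, in electronic energy, above the reactant at its lowest located minimum.

The blind forecast of 22.0 kcal/mol for the barrier in electronic energy above the reactant at its lowest located minimum at ωB97M-V/def2-TZVP//B3LYP-D3(BJ)/def2-SVP in the gas phase lies 3.9 kcal/mol over the calculated value.

You can now go from one kind of energy to the next. Zero-point energy is the vibrational energy that a molecule keeps even in its lowest vibrational state, and the bare electronic energy leaves it out.

Add that term and you have a 17.0 kcal/mol barrier at ωB97M-V/def2-TZVP//B3LYP-D3(BJ)/def2-SVP in the gas phase, in electronic energy with zero-point energy, above the reactant at its lowest located minimum. Enthalpy brings a 16.5 kcal/mol barrier at ωB97M-V/def2-TZVP//B3LYP-D3(BJ)/def2-SVP in the gas phase, in enthalpy, above the reactant at its lowest located minimum. Harmonic free energy comes out as an 18.2 kcal/mol barrier at ωB97M-V/def2-TZVP//B3LYP-D3(BJ)/def2-SVP in the gas phase, in free energy (harmonic, 1 atm), above the reactant at its lowest located minimum, and on the other standard state you read an 18.2 kcal/mol barrier at ωB97M-V/def2-TZVP//B3LYP-D3(BJ)/def2-SVP in the gas phase, in free energy (harmonic, 1 M), above the reactant at its lowest located minimum. What about the low modes? Their treatment gives a 17.7 kcal/mol barrier at ωB97M-V/def2-TZVP//B3LYP-D3(BJ)/def2-SVP in the gas phase, in free energy (low modes after Grimme, 1 atm), above the reactant at its lowest located minimum. The other standard state then brings a 17.7 kcal/mol barrier at ωB97M-V/def2-TZVP//B3LYP-D3(BJ)/def2-SVP in the gas phase, in free energy (low modes after Grimme, 1 M), above the reactant at its lowest located minimum.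

From where is the barrier counted? So far the zero has been the reactant at its lowest located minimum. The minimum at the reactant end of the path is a starting point of its own. Counted from it, you find an 18.1 kcal/mol barrier at ωB97M-V/def2-TZVP//B3LYP-D3(BJ)/def2-SVP in the gas phase, in electronic energy, above the minimum at the reactant end of the path.

Where does the step lead? The step delivers a reaction energy of -6.0 kcal/mol at ωB97M-V/def2-TZVP//B3LYP-D3(BJ)/def2-SVP in the gas phase, in electronic energy, between the reactant and the product, each at its lowest located minimum.

The blind forecast of -17.0 kcal/mol for the reaction energy in electronic energy between the reactant and the product, each at its lowest located minimum at ωB97M-V/def2-TZVP//B3LYP-D3(BJ)/def2-SVP in the gas phase lies 11.0 kcal/mol under the calculated value.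

The path itself has a reaction energy of -3.9 kcal/mol at ωB97M-V/def2-TZVP//B3LYP-D3(BJ)/def2-SVP in the gas phase, in electronic energy, between the minima at the two ends of the path.

The same path shows a reaction energy of 4.0 kcal/mol at B3LYP-D3(BJ)/def2-SVP in the gas phase, in electronic energy, between the minima at the two ends of the path.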